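`C[C:4]#[N+:2][S-:5].CO[C:9]#[CH:3]>>CO[c:9]1[c:4](C)[n:2][s:5][cH:3]1`

`[CH:4]#[N+:2][S-:5].CO[C:9]#[CH:3]>>CO[c:9]1[cH:4][n:2][s:5][cH:3]1`

As drawn, from left to right, either reaction is a 1,3-dipolar cycloaddition of a nitrile sulfide to an alkyne.

Same in the methyl member and the hydrogen member: the alkyne, with a methoxy group on C9 and a hydrogen on C3, and the core of the nitrile sulfide, where C4 is triple-bonded to N2 and N2 carries S5, with the formal plus on N2 and the formal minus on S5. Two bonds form in each reaction: C4-C9 and S5-C3. As drawn, no bond breaks outright. C4-N2 and C9-C3, triple in the reactants, end up as ring bonds. The one change is the group on C4: a methyl group in the methyl member, a hydrogen in the hydrogen member. C4 gains a bond, C4-C9, so the changed group stands directly on a reacting atom. Each product is an isothiazole, a five-membered ring of one sulfur, one nitrogen and three carbons, with the methoxy group still on C9 and the varied group still on C4.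

Both members' barriers are counted from the separated molecules; each structure is the one optimised at B3LYP-D3(BJ)/def2-SVP, whatever the level of its energy; the numbers compared are electronic energies in the gas phase; at 1.0 kcal/mol or less a gap counts as too close to call.

At B3LYP-D3(BJ)/def2-SVP one finds a barrier of 6.7 kcal/mol for the methyl member and of 6.5 kcal/mol for the hydrogen member; the gap, 0.2 kcal/mol, is too close to call.

For the methyl member the barrier at B3LYP-D3(BJ)/def2-TZVP is 9.4 kcal/mol, for the hydrogen member it is 8.3 kcal/mol, a gap of 1.1 kcal/mol with the hydrogen member as the lower.

With the change of level the methyl member's barrier moves by +2.7 kcal/mol and the hydrogen member's by +1.8 kcal/mol; taken as the hydrogen member's barrier less the methyl member's, the gap is -0.2 kcal/mol at B3LYP-D3(BJ)/def2-SVP and -1.1 kcal/mol at B3LYP-D3(BJ)/def2-TZVP, a move of 0.9 kcal/mol.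

Over 312 counted pairs, made of 247 reactions of this class, the same change of level moves a barrier by 2.2 kcal/mol in the median and a pair's gap by 0.2 kcal/mol, sizes without sign; eight of ten gaps move by 0.6 kcal/mol or less; where the gap is called at B3LYP-D3(BJ)/def2-SVP, in 99 pairs, the order holds at B3LYP-D3(BJ)/def2-TZVP in 81, turns in none and is too close to call in 18; this pair is among those counted.

If a further pair of this class is in question, what the gap is at B3LYP-D3(BJ)/def2-SVP serves as the estimate at B3LYP-D3(BJ)/def2-TZVP, and 0.6 kcal/mol is what eight of ten keep within; the barriers themselves move at least twice as far: 2.2 kcal/mol in the median against 0.2 kcal/mol; the 0.6 kcal/mol comes from the spread of the gaps' moves and holds nothing of the error of either level.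

With 0.9 kcal/mol, the move of this pair's gap lies beyond the 0.6 kcal/mol that eight of ten keep; at B3LYP-D3(BJ)/def2-SVP the two are too close to call; at B3LYP-D3(BJ)/def2-TZVP the hydrogen member has the lower barrier.

How often such an estimate holds was counted on some computed cases of the class; for further cases it may hold less often.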